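Let us start with what you can read off the drawing. The starting compound is `C1CC12COC2`: a three-membered carbon ring and a four-membered ring holding one oxygen, joined at a single spiro carbon. On either side of the oxygen sits a methylene group, and each of these methylene carbons is also bonded to the spiro carbon. Every reacting atom of both paths belongs to this four-membered ring or hangs on it.

Which bonds does each path touch? Path 1 is `C1C[C:1]12C[O:7][CH2:4]2>>C1C[CH:1]1C[O+:7]=[CH-:4]`. Here C1 is the spiro carbon, C4 a methylene carbon next to O7, and H4 a hydrogen on C4. The ring bond C1-C4 breaks, C4-H4 breaks, and C1-H4 forms. The four-membered ring is opened, the three-membered ring stays, and C4 ends as a carbon with a formal negative charge beside a positively charged O7. Path 2 is `C1CC12C[O:7][CH2:8]2>>C1CC12C[O+:7]=[C-:8]2.[H][H]`. Both hydrogens of the methylene carbon C8 leave: C8-H8a breaks, C8-H8b breaks, and H8a-H8b forms. Both rings stay closed, and a hydrogen molecule, `[H][H]`, goes its own way. In each transition state the reacting atoms form a ring of three atoms.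

What would you expect with only these drawings in hand? The forecaster reasoned that path 1 breaks a weakened bond of the small ring, and that stretching it should cost little. It reasoned that the hydrogen moves between two directly bonded carbons, which should be an easy migration. For path 2 the forecaster argued that no ring bond opens, so that nothing would offset the cost. The forecaster thought that the electron-deficient carbon would be poorly accommodated in the closed ring. It also expected the loss of two hydrogens from one carbon at once to be costly. On these arguments the forecaster expected path 1 to have the lower barrier by a clear gap.

Now follow path 1 to its saddle point. The calculation gives lengths of 1.32 Å for C1-H4 and 1.28 Å for C4-H4 and 2.08 Å for C1-C4 at the transition state of path 1. For the hydrogen in flight, C4-H4 at the transition state of path 1, 1.28 Å, is shorter than C1-H4, 1.32 Å. How far have the bonds come? One convention is needed here: bond orders are Wiberg bond orders in the IAO basis, at B3LYP-D3(BJ)/def2-SVP. On that scale, C1-H4 has made 44% of its change in bond order at the transition state of path 1, C4-H4 has made 46% of its change in bond order, and C1-C4 has made 48% of its change in bond order. As the calculation has it, the transition state of path 1 is central.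

Turn to path 2. Its saddle point shows lengths of 1.01 Å for H8a-H8b and 1.23 Å for C8-H8a and 1.84 Å for C8-H8b at the transition state of path 2. Are the two departing hydrogens treated alike? According to the calculation, C8-H8a at the transition state of path 2, 1.23 Å, is shorter than C8-H8b, 1.84 Å. In bond order, H8a-H8b has made 33% of its change in bond order at the transition state of path 2, C8-H8a has made 35% of its change in bond order, and C8-H8b has made 46% of its change in bond order. The calculation finds that C8-H8a and H8a-H8b are about equally far along at the transition state of path 2, and that the transition state of path 2 is early.

Now the energies, and a convention again: the level is ωB97M-V/def2-TZVP//B3LYP-D3(BJ)/def2-SVP in the gas phase and the energies are given in electronic energy, unless something else is named; a barrier is counted from the minimum at the reactant end of the path. How high is each climb? On the question of which path costs what, the blind forecast that path 1 would have the lower barrier holds: the barrier in electronic energy above the minimum at the reactant end of the path at ωB97M-V/def2-TZVP//B3LYP-D3(BJ)/def2-SVP in the gas phase on path 2, 89.5 kcal/mol, is higher than that on path 1, 86.5 kcal/mol. The calculation finds that the barrier in electronic energy above the minimum at the reactant end of the path at ωB97M-V/def2-TZVP//B3LYP-D3(BJ)/def2-SVP in the gas phase of path 2 lies 3.0 kcal/mol above that of path 1. By this count, path 1 is favoured over path 2, of the paths computed. On the size of the separation, the blind forecast of 18.0 kcal/mol for the gap by which path 1 would lie below the other, both barriers taken in electronic energy above the minimum at the reactant end of the path at ωB97M-V/def2-TZVP//B3LYP-D3(BJ)/def2-SVP in the gas phase, came out 15.0 kcal/mol too large.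

What lies at the far end of each path? The calculation finds that the reaction energy in electronic energy between the minima at the two ends of the path at ωB97M-V/def2-TZVP//B3LYP-D3(BJ)/def2-SVP in the gas phase on path 2, 68.4 kcal/mol, is higher than that on path 1, 44.5 kcal/mol.

One caution belongs beside the verdict: only one of the two levels tried names path 1 as the winner, namely ωB97M-V/def2-TZVP on the B3LYP-D3(BJ)/def2-SVP geometries. At the level of the geometries themselves the calculation gives a barrier on path 1 of 86.0 kcal/mol in electronic energy above the minimum at the reactant end of the path at B3LYP-D3(BJ)/def2-SVP in the gas phase. Beside it stands a barrier on path 2 of 85.4 kcal/mol in electronic energy above the minimum at the reactant end of the path at B3LYP-D3(BJ)/def2-SVP in the gas phase.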